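`COC(OC)c1cc(C)[n:3][c:8]([N:4]=[N+:6]=[N-:1])c1`

Let us put the bonds on the board. One new bond has to be made, N3-N1, between the ring nitrogen and the terminal nitrogen of the azide group, and no bond is marked to break. Here is the step as drawn: `COC(OC)c1cc(C)[n:3][c:8]([N:4]=[N+:6]=[N-:1])c1>>COC(OC)c1cc(C)[n:3]2[c:8](c1)[n:4][n:6][n:1]2`. As drawn, from left to right, this step is an azide-tetrazole ring closure.

We read the left side slowly. The six-membered ring holds N3 and C8 as neighbours. C8 carries the azide chain, with N4 bonded to C8, then N6, then N1 at the open end. The chain is drawn with a formal plus charge on N6 and a formal minus charge on N1. N3 has the methyl-bearing ring carbon as its other neighbour, and the dimethoxymethyl group stands across the ring from N3. Counting along the atoms, C8, N4 and N6 stand between N3 and N1.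

Now the right side. Here N1 is bonded to N3. The product carries a five-membered ring fused to the six-membered ring, and its drawing has no formal charges. The methyl group and the dimethoxymethyl group look the same on both sides. We also mark two neighbouring bonds on the board. C8-N4 is drawn as a single bond on the left, and N6-N1 as a double bond. Both lie in the new ring on the right.

Before we walk along the path, we fix our terms. The setting, unless another is named: electronic energy, B3LYP-D3(BJ)/def2-SVP, the gas phase, with a barrier measured from the minimum at the reactant end of the path. By bond order is meant the Wiberg bond order in the IAO basis.

We put a finger on N3-N1. 26% of the way along the stretch of the path in which the bonds change, the electronic energy at B3LYP-D3(BJ)/def2-SVP in the gas phase lies 18.2 kcal/mol above the minimum at the reactant end of the path; N3-N1 measures 2.21 Å (bond order 0.23).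

Where does the transition state lie? The transition state comes at 46% of the stretch of the path in which the bonds change. Judged by how far the bond change has come at the transition state, 35% (under 40% early, over 60% late), the transition state is early; the per cent of the stretch says where it lies on the way, which is another measure.

How high is the barrier of this step? The step carries a barrier of 19.7 kcal/mol at B3LYP-D3(BJ)/def2-SVP in the gas phase, in electronic energy, above the minimum at the reactant end of the path, and beside it stands a barrier of 19.6 kcal/mol at ωB97M-V/def2-TZVP//B3LYP-D3(BJ)/def2-SVP in the gas phase, in electronic energy, above the minimum at the reactant end of the path.

At what point of the stretch is the new bond halfway through its change? N3-N1 reaches half of its change at 60% of the stretch of the path in which the bonds change.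

We go on along the path and look at N3-N1 once again. 76% of the way along the stretch of the path in which the bonds change, the electronic energy at B3LYP-D3(BJ)/def2-SVP in the gas phase lies 14.2 kcal/mol above the minimum at the reactant end of the path; N3-N1 measures 1.67 Å (bond order 0.83). The point at 76% of that stretch is not the path's end: its energy stands 15.1 kcal/mol above the minimum at the product end of the path. The calculation gives a reaction energy of -0.9 kcal/mol at B3LYP-D3(BJ)/def2-SVP in the gas phase, in electronic energy, between the minima at the two ends of the path.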